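`[H]/N=[CH:5]/[NH:8]O`

Student: What happens to this loss of dihydrogen when the group on N8 is changed from amino to hydroxy?

Begin with the single change. The hydroxy member starts from `[H]/N=[CH:5]/[NH:8]O` and the amino member from `[H]/N=[CH:5]/[NH:8]N`. The varied group is attached directly to N8, an atom of the reacting set that gives up its hydrogen. Everything beyond that group is drawn alike in the two molecules.

Now read the step itself off the hydroxy case, `[H]/N=[CH:5]/[NH:8]O>>[H][H].N=[C:5]=[N:8]O`. H5 sits on C5 and H8 sits on N8. The bond C5-H5 breaks, the bond N8-H8 breaks, and the new bond H8-H5 forms. The four reacting atoms, H5, C5, N8 and H8, make up a ring of four atoms at the transition state. That leaves several questions. How high is each barrier? How far has each bond come at the saddle point? What charge does each reacting atom carry there?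

A word on conventions comes ahead of any energy: barriers are counted from the minimum at the reactant end of the path; unless something else is named they are given in electronic energy, in the gas phase, at ωB97M-V/def2-TZVP//B3LYP-D3(BJ)/def2-SVP. For the two barriers, the calculation finds that going from the amino member to the hydroxy member raises the barrier in electronic energy above the minimum at the reactant end of the path at ωB97M-V/def2-TZVP//B3LYP-D3(BJ)/def2-SVP in the gas phase by 5.3 kcal/mol, from 86.3 kcal/mol to 91.6 kcal/mol.

To look inside the transition states we need one further convention: charges are IAO charges and bond orders are Wiberg bond orders in the IAO basis, at B3LYP-D3(BJ)/def2-SVP. The group stands on N8. The bond to ask about next is N8-H8, where the share of its change in bond order that N8-H8 has made at the transition state of the amino member, 75%, is larger than that at the transition state of the hydroxy member, 68%. Across the ring lies the other breaking bond, and there the share of its change in bond order that C5-H5 has made at the transition state of the hydroxy member, 53%, is larger than that at the transition state of the amino member, 45%. For the bond between the two departing hydrogens, the share of its change in bond order that H8-H5 has made at the transition state of the amino member, 37%, and that at the transition state of the hydroxy member, 40%, are about the same. Within each member we can also ask how the bonds stand relative to one another. In the computed bond orders, at the transition state of the amino member, H8-H5 is less advanced than N8-H8, and at the transition state of the amino member, C5-H5 is less advanced than N8-H8. Turning to the other molecule, at the transition state of the hydroxy member, H8-H5 is less advanced than N8-H8. As for the place along the path, the transition state is central in both members.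

Now the charges, starting at the atom that bears the varied group: the charge on N8 at the transition state of the hydroxy member, -0.16 e, is more positive than that at the transition state of the amino member, -0.23 e. On its carbon neighbour, the charge on C5 at the transition state of the amino member, 0.15 e, is more negative than that at the transition state of the hydroxy member, 0.20 e. For the hydrogen leaving carbon, the charge on H5 at the transition state of the amino member, 0.07 e, is more positive than that at the transition state of the hydroxy member, 0.02 e.

Where does the step end? At the product side, the reaction energy in electronic energy between the minima at the two ends of the path at ωB97M-V/def2-TZVP//B3LYP-D3(BJ)/def2-SVP in the gas phase for the amino member, 32.3 kcal/mol, is lower than that for the hydroxy member, 43.9 kcal/mol.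

One atom remains, the hydrogen leaving N8. Which charge on H8 goes with the lower barrier?

In this pair the lower barrier in electronic energy above the minimum at the reactant end of the path at ωB97M-V/def2-TZVP//B3LYP-D3(BJ)/def2-SVP in the gas phase goes with the less positive charge on H8 at the transition state.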